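Study notes, one step: `C(C[C@H]([C@@H]1C[C@H]2CC(C)=C[C@@H]([C:8]2[CH:1]=[CH:3]1)/C=C(/[C@H]1CC[C@@H](C(O)=O)CC1)C)C)C=C(C)C.COC(=O)[CH:5]=[CH2:2]>>C1C[C@H](C(=O)O)CC[C@@H]1/C(=C/[C@@H]1[C@:8]2([CH:1]=[CH:3][C@H]([C@H](C)CCC=C(C)C)C[C@H]2CC(C)=C1)[CH2:2][CH:5]C(=O)OC)C`.

At first sight the forecaster thought that C8 was a tertiary radical conjugated with the C3-C1 double bond. It reasoned that the unpaired electron was delocalised over an allyl system.

The drawing shows an attack of a carbon radical on an alkene that carries an acceptor group.

Reading the drawing: the new bond is C8-C2, made to the methylene end of the methyl acrylate. C5 carries the ester group, and C2-C5 becomes a single bond. In the product the radical sits on C5, and C8 has four carbon neighbours. The substrate has C1 and C3 joined by a double bond in the ring next to C8, and that pair is drawn as a double bond in the product too.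

The forecaster expected attack at the terminal methylene to be favourable because it gave a radical stabilised by the ester. The forecaster pictured the tertiary allyl radical as electron-rich and nucleophilic. That should suit the electron-poor alkene moderately and lower the barrier somewhat. Against that, the forecaster argued that forming the bond would cost allylic delocalisation. The reaction should then be only modestly exothermic. C8 would also have to pyramidalise into a quaternary centre of a fused bicyclic framework, and that should raise the barrier. The forecaster concluded that the barrier should stand above those of simple alkyl radical additions. The forecaster expected a transition state somewhat later than for a reactive alkyl radical because the radical was stabilised and the reaction was not strongly exothermic. The forecaster inferred the C8-C2 distance at the saddle point from that.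

Now the calculation.

OrbMol v2 (a neural network potential) yielded the energies and geometries.

For the energies, numbers mean gas-phase electronic energy, measured from the complex of the two partners.

For this addition the calculation shows a 16.3 kcal/mol barrier. The barrier is counted from one arrangement and conformer of the partners, and a lower one may exist.

The blind guess of 13.0 kcal/mol for the barrier ended up 3.3 kcal/mol too low.

Next comes a -3.3 kcal/mol reaction energy from the first minimum to the last.

On to the geometry. In the reactants the alkene of the methyl acrylate has a C2-C5 distance of 1.33 Å at the reactant end of the path, and the substrate has C1-C8 at 1.38 Å at the reactant end of the path and a C3-C1 distance of 1.38 Å at the reactant end of the path.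

The product has a C2-C5 length of 1.48 Å at the product end, a C1-C8 distance of 1.51 Å at the path's product end and a C3-C1 distance of 1.33 Å at the product end. Its new bond shows C8-C2 measuring 1.58 Å at the product end.

The transition state has C2-C5 measuring 1.37 Å at the saddle, a C1-C8 distance of 1.44 Å in the transition structure and a C3-C1 distance of 1.34 Å in the transition structure. The bond being made shows C8-C2 of length 2.17 Å at the transition state.

The guess of 2.25 Å for C8-C2 came out 0.08 Å too long. The potential approximates ωB97M-V/def2-TZVPD.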